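Student: In `C[C:1](=O)[OH:3].O[CH:2]=[O:8]>>C[C:1](=O)[O:8][CH:2](O)[OH:3]`, what does the barrier come to at two kinds of calculation, and what do I allow for on a next step of the same class?

Tutor: O3-C2 and C1-O8 have to be made, C1-O3 has to be broken, and C2-O8 drops to a single bond. What changes in this step is this: two carbon-oxygen bonds form, a carbon-oxygen bond breaks and a carbon-oxygen double bond becomes a single bond; the class of this step holds steps that start from two molecules, taken from a public data set and computed anew, that share one pattern of such changes with it. For the class it counts which bonds change and which of them share an atom, nothing else in the molecules; no member has more than 10 non-hydrogen atoms.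

Let us take the two molecules in turn. One is acetic acid: C1 is its carboxyl carbon, and it bears a methyl group, a doubly bonded oxygen and the hydroxyl oxygen O3, which carries one hydrogen. The other is formic acid: C2 bears one hydrogen, a hydroxyl group and the doubly bonded oxygen O8. The reacting atoms are C1, O3, C2 and O8, and at the saddle point they form a ring of four atoms. The product, `C[C:1](=O)[O:8][CH:2](O)[OH:3]`, has O8 as a new bridge between C1 and C2, and O3, with its hydrogen, is now a hydroxyl group on C2. C2 has three neighbours in formic acid and four in the product: one hydrogen, two hydroxyl oxygens and the bridging O8.

Electronic energies in the gas phase, barriers from the separated molecules; both levels on geometries from B3LYP-D3(BJ)/def2-SVP. 44.4 kcal/mol at B3LYP-D3(BJ)/def2-SVP, 46.1 kcal/mol at ωB97M-V/def2-TZVP: this step's barrier moves by +1.7 kcal/mol between the two. For that change the class's median is +2.9 kcal/mol over 102 steps computed alike; eight of ten lie between +1.4 kcal/mol and +4.6 kcal/mol; this step lies inside that span. An estimate for a next step of the class computed alike: its barrier at B3LYP-D3(BJ)/def2-SVP and the class's median on top, 1.7 kcal/mol either way, for the barrier at ωB97M-V/def2-TZVP; eight of ten or more of the counted steps bear that out. Left as it stands, this step's 44.4 kcal/mol at B3LYP-D3(BJ)/def2-SVP lies 1.7 kcal/mol from its barrier at ωB97M-V/def2-TZVP; with the median added the sum reads 47.3 kcal/mol and misses by 1.2 kcal/mol: within the allowance. This step is itself among the 102 steps counted.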